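On seeing `C/C(O)=C(C)\N=[CH:1]\[NH2:8]>>C/C(O)=C(/C)N=[C:1]=[NH:8].[H][H]`, the forecaster thought of dihydrogen leaving across one carbon-nitrogen pair. What does the drawing itself settle? C1 carries H1 and stands double-bonded to the nitrogen with the substituted vinyl group, which bears a hydroxyl group and two methyl groups. N8 carries two hydrogens, and H8 is one of them. H8-H1 forms, C1-H1 and N8-H8 break, and N8-C1 rises to a double bond.

The drawing is silent on the cost, so what was reasoned from it? The forecaster pictured C1, H1, H8 and N8 as a ring of four atoms at the transition state. It reasoned that H8-H1 would form appreciably only once both old bonds had gone a long way toward breaking. The forecaster thought that orbital overlap in so small a ring would be poor. Could the substituents help? The forecaster judged that the vinyl group would sit too far from the reacting atoms to do much for the ring. And where on the path would the saddle point sit? The forecaster reasoned that the products should lie above the amidine, and that this would push the transition state toward the product side. It concluded that the transition state should be late, with H8-H1 nearly formed and N8-H8 stretched well beyond its normal length. The forecaster guessed one figure for the barrier and one length for each of those two bonds.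

Three things now need checking: the height, the lengths and the extent of bond change. What must be fixed before any height has a meaning? The method and the zero: unless something else is named, an energy here is an electronic energy at ωB97M-V/def2-TZVP on geometries from B3LYP-D3(BJ)/def2-SVP in the gas phase, and a barrier is counted from the minimum at the reactant end of the path. How high is the saddle point, then? The barrier in electronic energy above the minimum at the reactant end of the path in the gas phase, always with the saddle point and the minima on both sides as optimised at B3LYP-D3(BJ)/def2-SVP, comes to 87.9 kcal/mol at B3LYP-D3(BJ)/def2-SVP, 95.9 kcal/mol at M06-2X/def2-TZVP and 95.7 kcal/mol at ωB97M-V/def2-TZVP. The blind forecast of 83.0 kcal/mol for the barrier in electronic energy above the minimum at the reactant end of the path at ωB97M-V/def2-TZVP//B3LYP-D3(BJ)/def2-SVP in the gas phase was 12.7 kcal/mol too low. The path then ends with a reaction energy in electronic energy between the minima at the two ends of the path at ωB97M-V/def2-TZVP//B3LYP-D3(BJ)/def2-SVP in the gas phase that comes to 33.6 kcal/mol.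

What of the geometry at the top of that climb? For the new bond, the optimised structure has an H8-H1 distance of 1.08 Å at the transition state, against an H8-H1 distance of 0.76 Å at the product end of the path. The blind forecast of 0.95 Å for H8-H1 at the transition state was 0.13 Å too short. For the nitrogen-hydrogen bond that breaks, the two ends of the comparison are an N8-H8 distance of 1.01 Å at the reactant end of the path and an N8-H8 distance of 1.29 Å at the transition state. The forecast of 1.35 Å for N8-H8 was 0.06 Å too long, which counts as a hit. The carbon-hydrogen bond that breaks has a C1-H1 distance of 1.11 Å at the reactant end of the path and a C1-H1 distance of 1.66 Å at the transition state.

Distances in angstroms leave a question open: how far has each bond come? Bond orders are Wiberg bond orders in the IAO basis and charges are IAO charges, at B3LYP-D3(BJ)/def2-SVP. The saddle point carries a bond order of 0.35 for H8-H1 at the transition state, a bond order of 0.28 for C1-H1 and a bond order of 0.42 for N8-H8. Between C1 and N8 stands a bond order of 1.51 for N8-C1. What happens to the charge on the two departing hydrogens? The hydrogen leaving carbon appears as H1 with a charge of 0.10 e at the reactant end of the path and H1 with a charge of -0.22 e at the transition state. The hydrogen leaving nitrogen appears as H8 with a charge of 0.26 e at the reactant end of the path and H8 with a charge of 0.23 e at the transition state.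

Each bond must also be measured against its own destination. H8-H1 has covered 36% of the way to its product bond order. C1-H1 has covered 70% of the way to its product bond order. N8-H8 has covered 55% of the way to its product bond order. The three forming and breaking bonds have made 53% of their change in bond order on average. The saddle point has a synchronicity of 0.83 at the transition state. Along the path the bonds change in one stage. On the character of the saddle point as a whole, the blind forecast that the transition state would be late does not hold: the transition state is central.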